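`COC(=O)C[C:9]#[N+:8][S-:2].C[Se][CH:3]=[CH2:7]>>COC(=O)C[C:9]1=[N:8][S:2][CH2:7][C@H:3]1[Se]C`

`COC(=O)C[C:9]#[N+:8][S-:2].CS[CH:3]=[CH2:7]>>COC(=O)C[C:9]1=[N:8][S:2][CH2:7][C@@H:3]1SC`

The two reactions drawn here belong to one class: read from left to right, each is a 1,3-dipolar cycloaddition of a nitrile sulfide to an alkene.

A single atom separates the two structures: the group on C3 of the alkene is methylseleno in the methylseleno member and methylthio in the methylthio member, with selenium in the one where sulfur stands in the other. The nitrile sulfide is the same molecule in each reaction: a methylene group links a methyl ester group to C9, C9 is triple-bonded to N8, and N8 is bonded to S2, with a formal positive charge on N8 and a formal negative charge on S2. In the alkene, a terminal methylene carbon, C7, is double-bonded to C3, which holds one hydrogen and the varied group. Two bonds form in each reaction, C9-C3 and S2-C7, and none breaks as drawn. C3-C7 drops to a single bond, and C9-N8, drawn triple in the nitrile sulfide, is drawn double in the product. The varied group stands directly on C3, an atom that gains a bond. Each product is a five-membered ring of three carbons, one nitrogen and one sulfur, with a carbon-nitrogen double bond in the ring. The side chain bearing the ester group sits on one ring carbon, and the methylseleno or methylthio group sits on the neighbouring one.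

No lower barrier is named where the two lie within 1.0 kcal/mol; the two barriers have the same kind of zero: the separated molecules; the geometries come from B3LYP-D3(BJ)/def2-SVP for both levels; every barrier below is an electronic energy in the gas phase. At B3LYP/def2-SVP the barrier is 13.2 kcal/mol for the methylseleno member and 14.1 kcal/mol for the methylthio member: 0.9 kcal/mol apart, and so too close to call. At B3LYP-D3(BJ)/def2-SVP one finds a barrier of 2.0 kcal/mol for the methylseleno member and of 3.4 kcal/mol for the methylthio member: the two lie 1.4 kcal/mol apart, and the methylseleno member has the lower barrier. Going from B3LYP/def2-SVP to B3LYP-D3(BJ)/def2-SVP, the barrier of the methylseleno member moves by -11.2 kcal/mol, that of the methylthio member by -10.7 kcal/mol; the methylthio member's barrier less the methylseleno member's makes a gap of +0.9 kcal/mol before the change and of +1.4 kcal/mol after, a move of 0.5 kcal/mol. Over 522 counted pairs, made of 364 reactions of this class, the sizes of the moves have these medians: 9.3 kcal/mol for a barrier, 0.6 kcal/mol for a gap; for eight of ten gaps the move is 1.8 kcal/mol or less; where the gap is called at B3LYP/def2-SVP, in 317 pairs, the order holds at B3LYP-D3(BJ)/def2-SVP in 227, turns in 8 and is too close to call in 82; the count takes in this pair too. As for a further pair of this class, take the gap at B3LYP/def2-SVP as the estimate of the gap at B3LYP-D3(BJ)/def2-SVP, usually to within 1.8 kcal/mol; against a gap's 0.6 kcal/mol, a barrier's own median move is 9.3 kcal/mol: twice as much or more; none of these numbers says how accurate either level is. This pair's gap moves by 0.5 kcal/mol, within the allowance of 1.8 kcal/mol; the order of the two is too close to call at B3LYP/def2-SVP and called at B3LYP-D3(BJ)/def2-SVP, with the methylseleno member the lower.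

How often such an estimate holds was counted on some computed cases of the class; for further cases it may hold less often.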